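In `COC[C:7]#[N+:1][S-:9].CC(C)(C)[C:2]#[CH:8]>>COC[c:7]1[n:1][s:9][c:2](C(C)(C)C)[cH:8]1` two bonds have to be made, C7-C8 and S9-C2, and the drawing marks no bond as broken. C7 carries the methoxymethyl group and is triply bonded to N1, which bears a positive formal charge; S9, bonded to N1, bears a negative one. In the other partner, C2 carries the tert-butyl group and is triply bonded to C8, the terminal carbon with its hydrogen. So S9 ends up on the carbon with the tert-butyl group, and C7 on the carbon with the hydrogen. The product is a neutral five-membered ring of one nitrogen, one sulfur and three carbon atoms. The triple bonds C7-N1 and C8-C2 of the two partners are drawn as ring bonds in the product. As drawn, from left to right, this step is a 1,3-dipolar cycloaddition of a nitrile sulfide to an alkyne.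

How high is the barrier on the way to that ring, and how far does the number differ from one level of theory to the next? What does the reaction energy come to at each of them? The saddle point and the minima on both sides were optimised at B3LYP-D3(BJ)/def2-SVP; every other level below is a single point on those geometries. The level is B3LYP-D3(BJ)/def2-SVP in the gas phase and the energies are given in electronic energy, unless something else is named; a barrier is counted from the separated molecules.

Start with the shifts, each counted from the level of the optimisation. Take the level that keeps this functional and changes the basis set. In electronic energy in the gas phase, the change from B3LYP-D3(BJ)/def2-SVP to B3LYP-D3(BJ)/def2-TZVP//B3LYP-D3(BJ)/def2-SVP raises the barrier, counted from the separated molecules, by 3.8 kcal/mol. Next comes a second functional, in two basis sets. With the first of them, in electronic energy in the gas phase, the change from B3LYP-D3(BJ)/def2-SVP to M06-2X/6-311+G(d,p)//B3LYP-D3(BJ)/def2-SVP raises the barrier, counted from the separated molecules, by 6.1 kcal/mol. With the second, in electronic energy in the gas phase, the change from B3LYP-D3(BJ)/def2-SVP to M06-2X/6-31G(d)//B3LYP-D3(BJ)/def2-SVP raises the barrier, counted from the separated molecules, by 4.2 kcal/mol. Two further functionals, each with one basis set, close the series. For the first of these, in electronic energy in the gas phase, the change from B3LYP-D3(BJ)/def2-SVP to ωB97M-V/def2-TZVP//B3LYP-D3(BJ)/def2-SVP raises the barrier, counted from the separated molecules, by 6.1 kcal/mol. For the last, in electronic energy in the gas phase, the change from B3LYP-D3(BJ)/def2-SVP to ωB97X-D/def2-TZVP//B3LYP-D3(BJ)/def2-SVP raises the barrier, counted from the separated molecules, by 7.8 kcal/mol.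

With the shifts in hand, the barriers themselves come in the same order of levels. The barrier in electronic energy above the separated molecules in the gas phase, always with the saddle point and the minima on both sides as optimised at B3LYP-D3(BJ)/def2-SVP, comes to 2.6 kcal/mol at B3LYP-D3(BJ)/def2-SVP, 6.4 kcal/mol at B3LYP-D3(BJ)/def2-TZVP, 8.6 kcal/mol at M06-2X/6-311+G(d,p), 6.7 kcal/mol at M06-2X/6-31G(d), 8.7 kcal/mol at ωB97M-V/def2-TZVP and 10.3 kcal/mol at ωB97X-D/def2-TZVP.

Now the reaction energies, for the same ring closure from the same two molecules. For the closed ring, the calculation assigns a -84.2 kcal/mol reaction energy in electronic energy between the separate, relaxed molecules of the two sides at B3LYP-D3(BJ)/def2-SVP in the gas phase and a -80.4 kcal/mol reaction energy in electronic energy between the separate, relaxed molecules of the two sides at B3LYP-D3(BJ)/def2-TZVP//B3LYP-D3(BJ)/def2-SVP in the gas phase. Next stand a -81.8 kcal/mol reaction energy in electronic energy between the separate, relaxed molecules of the two sides at M06-2X/6-311+G(d,p)//B3LYP-D3(BJ)/def2-SVP in the gas phase and a -85.9 kcal/mol reaction energy in electronic energy between the separate, relaxed molecules of the two sides at M06-2X/6-31G(d)//B3LYP-D3(BJ)/def2-SVP in the gas phase. The series closes with a -88.6 kcal/mol reaction energy in electronic energy between the separate, relaxed molecules of the two sides at ωB97M-V/def2-TZVP//B3LYP-D3(BJ)/def2-SVP in the gas phase and a -86.6 kcal/mol reaction energy in electronic energy between the separate, relaxed molecules of the two sides at ωB97X-D/def2-TZVP//B3LYP-D3(BJ)/def2-SVP in the gas phase.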